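Six reacting atoms form the ring at the saddle point of `C[C:3](N)=[O:4].C[CH2:5][CH:6](C)[NH2:1]>>[H]/[N:1]=[CH:6]/C.C[C:3](N)([OH:4])[CH2:5]C`: going round, N1, C6, C5, C3, O4, H1.

Reading the two sides against each other, bond by bond. On the left, the amide carbon C3 holds a methyl group, an amino group and a double bond to O4. In the amine, C6 holds a methyl group, N1 and C5, and N1 carries H1. On the right, C5-C3 is a new bond and H1-O4 is a new bond. C6-C5 breaks and N1-H1 breaks, giving two bonds formed and two broken. C6-N1 rises to a double bond, which leaves the imine `[H]/[N:1]=[CH:6]/C`. C3-O4 drops to a single bond, and C3 now has C5 as its fourth neighbour, in `C[CH2:5][C:3](C)(N)[OH:4]`. The ethyl fragment built on C5 has passed from C6 to C3, and H1 has passed from N1 to O4.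

The saddle point and the minima on both sides were optimised at B3LYP-D3(BJ)/def2-SVP in gas phase. Every other level in these notes is a single point on those geometries. Open questions for later me: how high is this saddle point, what is the energy of the reaction, and how far do both numbers differ from level to level?

Energies are given in electronic energy at B3LYP-D3(BJ)/def2-SVP in the gas phase, unless something else is named, and a barrier is counted from the separated molecules. For this ring the calculation finds a 75.0 kcal/mol barrier in electronic energy above the separated molecules at B3LYP-D3(BJ)/def2-SVP in the gas phase. For the overall change it has a reaction energy of 24.0 kcal/mol in electronic energy between the separate, relaxed molecules of the two sides at B3LYP-D3(BJ)/def2-SVP in the gas phase.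

The first single point keeps the basis set and leaves out the dispersion term. The saddle point here comes with an 83.7 kcal/mol barrier in electronic energy above the separated molecules at B3LYP/def2-SVP//B3LYP-D3(BJ)/def2-SVP in the gas phase. The two sides stand at a reaction energy of 24.6 kcal/mol in electronic energy between the separate, relaxed molecules of the two sides at B3LYP/def2-SVP//B3LYP-D3(BJ)/def2-SVP in the gas phase. At B3LYP-D3(BJ)/def2-SVP, in electronic energy, the D3(BJ) dispersion term lowers the barrier, counted from the separated molecules, by 8.6 kcal/mol.

Now functional and basis set both change. The same saddle point comes with an 83.5 kcal/mol barrier in electronic energy above the separated molecules at M06-2X/def2-TZVP//B3LYP-D3(BJ)/def2-SVP in the gas phase. For the two sides the calculation has a reaction energy of 20.8 kcal/mol in electronic energy between the separate, relaxed molecules of the two sides at M06-2X/def2-TZVP//B3LYP-D3(BJ)/def2-SVP in the gas phase. Going from B3LYP-D3(BJ)/def2-SVP to M06-2X/def2-TZVP//B3LYP-D3(BJ)/def2-SVP, in electronic energy in the gas phase, raises the barrier, counted from the separated molecules, by 8.4 kcal/mol.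

One more single point remains. The ring of six atoms comes with an 85.0 kcal/mol barrier in electronic energy above the separated molecules at ωB97M-V/def2-TZVP//B3LYP-D3(BJ)/def2-SVP in the gas phase. The two sides stand at a reaction energy of 21.4 kcal/mol in electronic energy between the separate, relaxed molecules of the two sides at ωB97M-V/def2-TZVP//B3LYP-D3(BJ)/def2-SVP in the gas phase. Going from B3LYP-D3(BJ)/def2-SVP to ωB97M-V/def2-TZVP//B3LYP-D3(BJ)/def2-SVP, in electronic energy in the gas phase, raises the barrier, counted from the separated molecules, by 9.9 kcal/mol.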